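Question: what is the barrier of the step `COCc1ccc(-[c:6]2[n:9][n:2][n:4](C)[n:7]2)cc1>>COCc1ccc([C:6]#[N+:7][N-:4]C)cc1.[N:9]#[N:2]`, and what allowance does it call for on a next step of its class?

In `COCc1ccc(-[c:6]2[n:9][n:2][n:4](C)[n:7]2)cc1` a methyl group sits on N4 and a phenyl ring sits on C6, and that phenyl ring carries a methoxymethyl group at the position para to C6. The step drawn here, read from left to right, is a loss of dinitrogen from a 2,5-disubstituted tetrazole to a nitrile imine.

The ring of the reactant has five members, one carbon atom and four nitrogen atoms. Read round the ring, C6 is bonded to N9, N9 to N2, N2 to N4, N4 to N7, and N7 back to C6. N4 is thus the one ring nitrogen with a substituent, while N2, N7 and N9 carry none. C6 has two nitrogen neighbours, N9 and N7, and its third bond goes to the phenyl ring.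

Two bonds break, C6-N9 and N4-N2, and each of them is a ring bond. The ring opens at these two places and falls into two pieces, the pair N9 and N2 on one side and the chain C6, N7, N4 on the other. The pair leaves as `[N:9]#[N:2]`, with N2-N9 drawn as a triple bond. The chain is `C[N-:4][N+:7]#[C:6]c1ccc(COC)cc1`, an open unit in which C6-N7 is drawn as a triple bond, N7 bears a formal positive charge and N4 bears a formal negative charge. C6 still holds the phenyl ring and N4 still holds the methyl group. The methoxymethyl group stands at the far end of the phenyl ring in both structures, with its bonds as drawn in the reactant.

Counted from the reactant at its lowest located minimum: electronic energies, gas phase, geometries from B3LYP-D3(BJ)/def2-SVP throughout. Between B3LYP/def2-SVP and B3LYP-D3(BJ)/def2-SVP this step's barrier moves by -0.1 kcal/mol: from 44.2 kcal/mol to 44.1 kcal/mol. That move has a median of -0.1 kcal/mol in its class (171 steps computed alike) and runs from -0.6 kcal/mol to +0.2 kcal/mol in eight of ten: this step lies inside that span. A small median move, -0.1 kcal/mol: what counts on a next step of this class computed alike is the allowance, 0.5 kcal/mol around the barrier at B3LYP/def2-SVP with the median added: it held in eight of ten or more of these steps. On this step itself 44.2 kcal/mol with the median added gives 44.1 kcal/mol, 0.0 kcal/mol from the 44.1 kcal/mol at B3LYP-D3(BJ)/def2-SVP: within that allowance; without the median added the miss is 0.1 kcal/mol; this step is one of the 171 steps counted.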